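The bonds to be made and broken are named by the atom labels of the reaction `CC(=O)[N-:3][N+:4](C)=[CH2:8].C[C:1]#[C:2]CO>>CC(=O)[N:3]1[N:4](C)[CH2:8][C:1](C)=[C:2]1CO`. As drawn, from left to right, this step is a 1,3-dipolar cycloaddition of an azomethine imine to an alkyne. Two new bonds form, C8-C1 and N3-C2, and no atom loses its connection to a neighbour as drawn: C8-N4 drops to a single bond, and C1-C2, a triple bond in the alkyne, ends as a double bond. The azomethine imine `CC(=O)[N-:3][N+:4](C)=[CH2:8]` offers a chain of three heavy atoms: C8, N4 and N3. C8 is a methylene end, carrying two hydrogens and doubly bonded to N4. N4 bears the formal positive charge and a methyl group. N3, joined to N4 by a single bond, bears the formal negative charge and an acetyl group. Both formal charges thus sit on adjacent nitrogens, and the molecule as a whole is neutral. The alkyne `C[C:1]#[C:2]CO` carries no formal charge and has a different group at each end of its triple bond: C1 holds a methyl group and C2 a hydroxymethyl group. The pairing as drawn joins the methylene end C8 to the methyl-bearing C1, and the acetyl-bearing N3 to the hydroxymethyl-bearing C2. The hydroxyl group and the carbonyl group are drawn unchanged on both sides of the arrow. The product `CC(=O)[N:3]1[C:2](CO)=[C:1](C)[CH2:8][N:4]1C` holds a new five-membered ring of N3, N4, C8, C1 and C2, with the formal charges gone and the carbon-carbon double bond of the ring between C1 and C2. Counted from the complex of the two partners: electronic energies, gas phase, geometries from B3LYP-D3(BJ)/def2-SVP throughout. From the separated molecules this step's barrier at B3LYP-D3(BJ)/def2-SVP reads -0.5 kcal/mol: the minus sign means that the saddle point lies below them; they first bind to a complex 18.4 kcal/mol below them, and from that complex the barriers here are counted. Keep basis-set superposition in mind: with a double-zeta basis, partners that sit close use each other's basis functions, so the complex and the saddle point both come out a few kcal/mol too low relative to the separated molecules. +0.6 kcal/mol: by so much this step's barrier moves from B3LYP-D3(BJ)/def2-SVP, 17.9 kcal/mol, to B3LYP-D3(BJ)/def2-TZVP, 18.5 kcal/mol. Eight of ten of the 62 steps of its class computed alike show a move between +1.1 kcal/mol and +2.3 kcal/mol, with a median of +1.7 kcal/mol: this step lies under the lower end of that span. In eight of ten or more of these steps the class's median, added to the barrier at B3LYP-D3(BJ)/def2-SVP, gave the barrier at B3LYP-D3(BJ)/def2-TZVP to within 0.6 kcal/mol: on a next step of the class computed alike allow for that much. For this step the sum is 19.6 kcal/mol and the barrier at B3LYP-D3(BJ)/def2-TZVP 18.5 kcal/mol: 1.1 kcal/mol apart, outside the allowance; with nothing added the two barriers lie 0.6 kcal/mol apart; this step is itself among the 62 steps counted.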